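Take nothing on trust, and begin with what the drawing shows: `C=C/[CH:7]=[N+:1](/C)[O-:6].CN(C)[C:8]#[C:2]C>>C=C[C@H:7]1[N:1](C)[O:6][C:2](C)=[C:8]1N(C)C`. In the left-hand reactant C7 carries a hydrogen and a vinyl group and is double-bonded to N1. N1 also carries a methyl group and O6; it bears the formal positive charge and O6 the formal negative one. In the right-hand reactant C8 and C2 are joined by a triple bond. C8 carries a dimethylamino group, C2 a methyl group. As drawn, from left to right, this step is a 1,3-dipolar cycloaddition of a nitrone to an alkyne.

Two bonds form: C7-C8 and O6-C2. C7-N1 drops to a single bond. C8-C2 is drawn triple on the left and double on the right. The bond between N1 and O6 is drawn single on both sides. The product as drawn holds a five-membered ring. Its atoms run C7, N1, O6, C2, C8 and back to C7. N1 and O6 bear no formal charge there. C7 holds the vinyl group, a hydrogen, N1 and C8, four different neighbours. C2 holds O6, C8 and its methyl group, and the double bond of the ring lies between C2 and C8. The vinyl group keeps its double bond as drawn.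

Heights, lengths and bond orders lie outside the drawing, and a sceptic takes them from the calculation alone. From here on, energies are given in electronic energy at B3LYP-D3(BJ)/def2-SVP in the gas phase, unless something else is named, and a barrier is counted from the complex of the two partners. For the bonds, bond orders are Wiberg bond orders in the IAO basis and charges are IAO charges.

How far apart are C7 and C8 on the way up, and O6 and C2? In the calculation, 26% of the way along the stretch of the path in which the bonds change the electronic energy at B3LYP-D3(BJ)/def2-SVP in the gas phase lies 18.7 kcal/mol above the complex of the two partners; C7-C8 measures 2.51 Å (bond order 0.13), O6-C2 measures 2.23 Å (0.17).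

Where does the transition state lie? The transition state comes at 43% of the stretch of the path in which the bonds change. How high does it stand? The calculation gives a barrier of 21.3 kcal/mol at B3LYP-D3(BJ)/def2-SVP in the gas phase, in electronic energy, above the complex of the two partners, beside a barrier of 23.4 kcal/mol at ωB97M-V/def2-TZVP//B3LYP-D3(BJ)/def2-SVP in the gas phase, in electronic energy, above the complex of the two partners. And how far have the bond changes come there? Judged by how far the bond changes have come at the transition state, 31% on average (under 40% early, over 60% late), the transition state is early; the per cent of the stretch says where it lies on the way, which is another measure. The path has a single stage.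

What do C7-C8 and O6-C2 measure towards the close of the stretch? Along the computed path, 96% of the way along the stretch of the path in which the bonds change the electronic energy at B3LYP-D3(BJ)/def2-SVP in the gas phase lies 18.7 kcal/mol below the complex of the two partners; C7-C8 measures 1.65 Å (bond order 0.89), O6-C2 measures 1.46 Å (0.94). At 96% of that stretch the path is not yet at its end: the energy there lies 12.5 kcal/mol above the minimum at the product end of the path. The step has a reaction energy of -31.2 kcal/mol at B3LYP-D3(BJ)/def2-SVP in the gas phase, in electronic energy, between the minima at the two ends of the path.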